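The forecaster could see two drawn reactants, one drawn product, and the list of bonds that change; it could see no geometry of the saddle point and no energy. The reactants are `[H]/N=[C:8](\C)[N:4](C)N` and `N[CH:9]=[CH2:7]`, and the product is `[H]/N=[C:8](\C)[C@H:9](N)[CH2:7][N:4](C)N`. In the first reactant C8 carries an imine nitrogen, a methyl group and N4, and N4 carries a methyl group and an amino group. In the second reactant C9 bears an amino group and is drawn with a double bond to the methylene carbon C7. In the product, C9 and C7 stand between C8 and N4. Read off the drawings, C8-C9 forms, N4-C7 forms, and N4-C8 breaks. The four reacting atoms make up a ring of four atoms at the transition state.

From these drawings the forecaster reasoned that a four-centre arrangement of this kind has no favourable orbital arrangement, so that the barrier should be high. The forecaster argued that the pairing of atoms is mismatched. In the forecaster's view C7 is the nucleophilic carbon of the alkene partner, and it would have to bond to a nitrogen that the forecaster thought nucleophilic as well. The forecaster judged C9 to be poor in electrons and expected it to gain nothing from meeting a carbon that it thought electrophilic. The forecaster assumed that the conjugation between N4 and the imine group would have to be given up, and that this should add to the cost. On the geometry, the forecaster reasoned that N4-C8 would have to be stretched substantially before N4 could engage C7. It thought that the amino group next to N4 could help this nitrogen carry partial radical or anionic character. The forecaster therefore expected a long N4-C8 and a long N4-C7 at the transition state. With the breaking bond elongated and one forming bond long, the forecaster judged that the transition state would be central.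

Bond orders (Wiberg, IAO basis) and IAO charges are ours, at B3LYP-D3(BJ)/def2-SVP on the geometries of the RGD1 data set. The saddle point and the energies are that set's own: electronic energies at B3LYP-D3/TZVP in the gas phase, each side as the set optimised it, each molecule on its own. The set assigned the saddle point to this reaction with a trained classifier, and it reports no path followed from it at a DFT level.

The geometry of the four-membered ring comes before any energy. For the bond that joins the migrating nitrogen to the methylene carbon, the optimised saddle point has N4-C7 at 1.83 Å at the transition state. On this distance, the forecast of 2.30 Å for N4-C7 came out 0.47 Å too long. The bond that breaks is the next question, and the same structure shows N4-C8 at 1.56 Å. The forecast of 2.20 Å for N4-C8 came out 0.64 Å too long. The carbon-carbon contact completes the ring, with C8-C9 at 2.14 Å.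

The bond orders describe the same picture in another measure. The two bonds that form carry a bond order of 0.34 for C8-C9 and a bond order of 0.54 for N4-C7, while the bond that breaks keeps a bond order of 0.84 for N4-C8. The alkene bond stands at a bond order of 1.27 for C9-C7. Expressed as shares of each bond's change between the reactant and product pictures, C8-C9 has made 35% of its change in bond order, N4-C7 has made 55% of its change in bond order, and N4-C8 has made 29% of its change in bond order. Over the set, on average the three forming and breaking bonds stand at 40% of their change in bond order, and the analysis assigns a synchronicity of 0.81 at the transition state. As to where the saddle point lies between the two sides, the blind forecast that the transition state would be central does not hold: the saddle point is early.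

The energies remain. The balance between the two sides is a reaction energy of -7.1 kcal/mol. For the back reaction the data set implies a 65.8 kcal/mol reverse barrier above the product. In the forward direction the calculation gives a 58.7 kcal/mol barrier above the separate reactants. Against that figure, the blind forecast of 80.0 kcal/mol for the barrier came out 21.3 kcal/mol too high.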